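In `CC(C)O/[CH:4]=[CH:7]/[CH:3]=[CH:8]\[CH:10]=[CH:1]/[CH:11]=[CH2:9]>>CC(C)O[C@H:4]1[CH2:9]\[CH:11]=[CH:1]/[CH:10]=[CH:8]\[CH:3]=[CH:7]/1`, an isopropoxy group sits on C4, one end of a chain of eight carbon atoms. The other end, C9, is a methylene carbon with no substituent. The neighbours of these two ends, C7 on C4 and C11 on C9, each carry one hydrogen, as do C3, C8, C10 and C1 further in, so the isopropoxy group is the one substituent on the chain. As drawn, from left to right, this step is an 8 pi electrocyclic ring closure of an octatetraene. The barrier is counted from the lowest conformer of the tetraene; the reactant end of the computed path is a coiled form of the chain that lies above that conformer, so a height counted from that end is smaller and is not the barrier of the reaction.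

Read from the drawing, C9-C4 forms and joins the two chain ends. C11-C1, C10-C8 and C3-C7 each rise to a double bond, and C9-C11, C1-C10, C8-C3 and C7-C4 each drop to a single bond. The product is a ring of eight carbon atoms that still carries the isopropoxy group. C4 is now bonded to hydrogen, oxygen, C7 and C9, so it is a saturated ring carbon.

How high is the saddle point of this step above the reactant? How far does that height move when the geometries are held and the energy method is exchanged? And where does the ring lie relative to the open chain?

For the height of this step, here the level is ωB97M-V/def2-TZVP//B3LYP-D3(BJ)/def2-SVP in the gas phase, energies are told in electronic energy and a barrier is measured from the reactant at its lowest located minimum, save where something else is named. The step to the ring has a barrier that comes to 16.0 kcal/mol in electronic energy above the reactant at its lowest located minimum at ωB97M-V/def2-TZVP//B3LYP-D3(BJ)/def2-SVP in the gas phase.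

One saddle point, held fixed, can be quoted at several levels. Side by side, the barrier in electronic energy above the reactant at its lowest located minimum in the gas phase, always with the saddle point and the minima on both sides as optimised at B3LYP-D3(BJ)/def2-SVP, comes to 12.2 kcal/mol at B3LYP-D3(BJ)/def2-SVP, 11.2 kcal/mol at PBE0-D3(BJ)/def2-SVP, 12.3 kcal/mol at PBE0-D3(BJ)/def2-TZVP, 15.6 kcal/mol at ωB97X-D/def2-TZVP and 16.0 kcal/mol at ωB97M-V/def2-TZVP. In the first comparison the basis set stays fixed, and going from B3LYP-D3(BJ)/def2-SVP to PBE0-D3(BJ)/def2-SVP//B3LYP-D3(BJ)/def2-SVP, in electronic energy in the gas phase, moves the barrier, counted from the reactant at its lowest located minimum, by 1.0 kcal/mol: the two values count as about the same. The second comparison exchanges functional and basis set, and going from B3LYP-D3(BJ)/def2-SVP to PBE0-D3(BJ)/def2-TZVP//B3LYP-D3(BJ)/def2-SVP, in electronic energy in the gas phase, moves the barrier, counted from the reactant at its lowest located minimum, by 0.1 kcal/mol: the two values count as about the same. The third comparison brings in another functional, and going from B3LYP-D3(BJ)/def2-SVP to ωB97X-D/def2-TZVP//B3LYP-D3(BJ)/def2-SVP, in electronic energy in the gas phase, raises the barrier, counted from the reactant at its lowest located minimum, by 3.4 kcal/mol.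

Where does the step lead? The step has a reaction energy of -19.4 kcal/mol in electronic energy between the minima at the two ends of the path at ωB97M-V/def2-TZVP//B3LYP-D3(BJ)/def2-SVP in the gas phase. It has a reaction energy of -14.1 kcal/mol in electronic energy between the minima at the two ends of the path at B3LYP-D3(BJ)/def2-SVP in the gas phase.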